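Student: How do I think through the step `[H]/N=[C:4](C)\[C:8](O)=[C:9](\C)[O:7]C>>[H]/N=[C:4](/C)[O:7]C.C[C:9]#[C:8]O`, and how high does its barrier come out?

Tutor: Read the drawing before anything else. In the reactant `[H]/N=[C:4](C)\[C:8](O)=[C:9](\C)[O:7]C`, C4 is an imine carbon that bears a methyl group. Next to it stands C8, which bears a hydroxy group and is double-bonded to C9. C9 bears a methyl group and the methoxy oxygen O7. The products are `[H]/N=[C:4](/C)[O:7]C` and `C[C:9]#[C:8]O`. Set the two sides beside each other: C4-O7 forms, C8-C4 breaks and C9-O7 breaks, and the double bond between C8 and C9 is drawn as a triple bond in the second product. The four reacting atoms C4, C8, C9 and O7 form a ring of four atoms at the transition state.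

What would one expect from the structures alone? The forecaster reasoned that closed-shell four-centre eliminations have poor orbital overlap, and it thought that the high-energy hydroxy alkyne product adds to the cost. The barrier should therefore be very high. The forecaster pictured a lone pair on O7 engaging the imine carbon C4, so that the new bond should be fairly short at the saddle point. It judged the vinyl carbon-oxygen bond to be strong, but it expected that bond to be markedly stretched all the same. The forecaster judged the two oxygen bonds to be close in progress, and it guessed that the departure from C9 would be slightly more complete than the attack on C4.

The RGD1 data set reports no path followed from this saddle point at a DFT level; it assigned the saddle point to this reaction with a trained classifier. The saddle point and the energies are the set's: electronic energies at B3LYP-D3/TZVP in the gas phase, each side as the set optimised it, each molecule on its own. Ours, at B3LYP-D3(BJ)/def2-SVP on the set's geometries, are the bond orders (Wiberg, IAO basis) and the IAO charges.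

Now the geometry of the ring. The optimised saddle point has C4-O7 at 1.60 Å and C8-C4 at 1.64 Å and C9-O7 at 2.10 Å at the transition state. For the new bond to the imine carbon, the forecast of 1.65 Å for C4-O7 was 0.05 Å too long, which counts as a hit. The forecast of 1.95 Å for C9-O7 was 0.15 Å too short, which counts as a hit.

How far has each bond come? By bond order, C4-O7 has made 64% of its change in bond order, and C9-O7 has made 73% of its change in bond order. The carbon-carbon bond is the third to ask about: C8-C4 has made 30% of its change in bond order. At the transition state, C4-O7 is further along than C8-C4, and at the transition state, C9-O7 is further along than C8-C4. On the two bonds to oxygen, the blind forecast that C9-O7 would be further along than C4-O7 at the transition state has the numbers leaning in its favour: they put C9-O7 ahead, though not by enough on every measure for a firm call. As to where the saddle point stands between the two sides, the transition state is central.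

Only now the energies. The calculation finds a barrier of 82.5 kcal/mol above the reactant. Concerning that height, the blind forecast of 85.0 kcal/mol for the barrier was 2.5 kcal/mol too high. Comparing the two sides yields a reaction energy that comes to 33.3 kcal/mol. For the way back there remains a reverse barrier of 49.2 kcal/mol above the separate products.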